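In `O=C1CC[N+:5](=[CH2:8])[N-:9]1` the methylene carbon C8 is doubly bonded to the ring nitrogen N5, which bears a formal positive charge. The neighbouring ring nitrogen N9 bears a formal negative charge and is attached to the carbonyl carbon of the five-membered ring. In `C[C:2](CO)=[CH2:7]` the alkene carbon C2 carries a methyl group and a hydroxymethyl group, and C7 at the other end of the double bond is a bare methylene end. The step joins the two molecules as `O=C1CC[N+:5](=[CH2:8])[N-:9]1.C[C:2](CO)=[CH2:7]>>C[C@@:2]1(CO)[CH2:8][N:5]2CCC(=O)[N:9]2[CH2:7]1`. As drawn, from left to right, this step is a 1,3-dipolar cycloaddition of an azomethine imine to an alkene. C8-C2 and N9-C7 form, and C8-N5 and C2-C7 each drop to a single bond in the same step. The product `C[C@@]1(CO)CN2CCC(=O)N2C1` holds two five-membered rings that share the nitrogen-nitrogen bond, and the alkene carbon with the methyl group ends with four carbon neighbours.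

The forecaster reasoned that an alkene without a conjugating group would not be activated. It expected the methyl and hydroxymethyl groups to raise the barrier somewhat. It thought the new quaternary centre would add to that. It judged the cyclic, carbonyl-stabilised dipole to be moderately reactive. The forecaster reasoned that trading two pi bonds for two sigma bonds would be strongly exothermic. It expected the lost delocalization of the dipole and the fused bicyclic skeleton to take back part of that gain.

Here the level is ωB97M-V/def2-TZVP//B3LYP-D3(BJ)/def2-SVP in the gas phase, energies are told in electronic energy and a barrier is measured from the separated molecules, save where something else is named. The calculation assigns the step a 12.5 kcal/mol barrier above the separated molecules, in electronic energy at ωB97M-V/def2-TZVP//B3LYP-D3(BJ)/def2-SVP in the gas phase. The blind forecast of 22.0 kcal/mol for the barrier in electronic energy above the separated molecules at ωB97M-V/def2-TZVP//B3LYP-D3(BJ)/def2-SVP in the gas phase turned out 9.5 kcal/mol too high.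

A second starting point is the minimum at the reactant end of the path, and from there the same saddle point shows a 22.2 kcal/mol barrier above the complex of the two partners, in electronic energy at ωB97M-V/def2-TZVP//B3LYP-D3(BJ)/def2-SVP in the gas phase. At the level of the geometries, the distance between the two zeros can be stated directly: counted from the complex of the two partners the barrier in electronic energy at B3LYP-D3(BJ)/def2-SVP in the gas phase is 12.4 kcal/mol higher than counted from the separated molecules. One caution: in a basis of this size each partner borrows the other's basis functions once the two are close, which lowers the complex and the transition state by a few kcal/mol against the separated molecules (basis-set superposition).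

The level of theory is the next thing to vary, while the geometries stay as they are. On the geometries optimised at B3LYP-D3(BJ)/def2-SVP, the saddle point's and those of the minima on both sides, the barrier in electronic energy above the separated molecules in the gas phase comes to 6.3 kcal/mol at B3LYP-D3(BJ)/def2-SVP, 6.6 kcal/mol at B3LYP-D3(BJ)/6-31G(d), 10.4 kcal/mol at PBE0-D3(BJ)/def2-TZVP, 8.1 kcal/mol at ωB97X-D/def2-SVP and 12.5 kcal/mol at ωB97M-V/def2-TZVP. Three shifts can then be read against the level of the geometries. In electronic energy in the gas phase, the change from B3LYP-D3(BJ)/def2-SVP to B3LYP-D3(BJ)/6-31G(d)//B3LYP-D3(BJ)/def2-SVP moves the barrier, counted from the separated molecules, by 0.3 kcal/mol: the two values count as about the same. For the second comparison, in electronic energy in the gas phase, the change from B3LYP-D3(BJ)/def2-SVP to PBE0-D3(BJ)/def2-TZVP//B3LYP-D3(BJ)/def2-SVP raises the barrier, counted from the separated molecules, by 4.1 kcal/mol. The third comparison completes the set: in electronic energy in the gas phase, the change from B3LYP-D3(BJ)/def2-SVP to ωB97X-D/def2-SVP//B3LYP-D3(BJ)/def2-SVP raises the barrier, counted from the separated molecules, by 1.8 kcal/mol.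

The step ends in the bicyclic product. The two sides show a reaction energy of -48.5 kcal/mol between the separate, relaxed molecules of the two sides, in electronic energy at ωB97M-V/def2-TZVP//B3LYP-D3(BJ)/def2-SVP in the gas phase. The blind forecast of -30.0 kcal/mol for the reaction energy in electronic energy between the separate, relaxed molecules of the two sides at ωB97M-V/def2-TZVP//B3LYP-D3(BJ)/def2-SVP in the gas phase turned out 18.5 kcal/mol too high. The path itself has a reaction energy of -36.3 kcal/mol between the minima at the two ends of the path, in electronic energy at ωB97M-V/def2-TZVP//B3LYP-D3(BJ)/def2-SVP in the gas phase. The geometry's own level yields a reaction energy of -32.2 kcal/mol between the minima at the two ends of the path, in electronic energy at B3LYP-D3(BJ)/def2-SVP in the gas phase.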